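In `Cl/[CH:1]=[CH:7]/[CH:8]=[CH2:3].c1cncc(C[CH:6]=[O:9])c1>>Cl[C@@H:1]1[CH:7]=[CH:8][CH2:3][C@@H:6](Cc2cccnc2)[O:9]1`, chlorine sits on C1, at one end of the chain C1, C7, C8, C3, and C3 is a methylene end. The aldehyde carbon C6 carries a methylene arm that leads to a pyridine ring, and O9 is its carbonyl oxygen. As drawn, from left to right, this step is a hetero-Diels-Alder reaction of a diene with a heterodienophile. C3-C6 and C1-O9 form as new bonds. C8-C7 rises to a double bond. C3-C8 drops to a single bond, C7-C1 drops to a single bond and C6-O9 drops to a single bond. The product is a six-membered ring that holds O9.

The forecaster reasoned that the aldehyde would be a weak partner: its alkyl arm and distant pyridine ring would do little for the carbonyl, and no acid would bind to it. The chlorine on C1 should give only a weak push toward the oxygen end. The strong carbon-oxygen pi bond should make the carbonyl a poorer partner than an alkene. The step should then face a barrier above that of an all-carbon pair. For the overall change the forecaster expected a release of energy from trading the carbonyl pi bond and one carbon-carbon pi bond for two sigma bonds. It reasoned that the strong carbonyl pi bond and the scant conjugation of the ring would keep that release below an all-carbon case.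

Height needs a stated convention: here the level is ωB97M-V/def2-TZVP//B3LYP-D3(BJ)/def2-SVP in the gas phase, energies are told in electronic energy and a barrier is measured from the separated molecules, save where something else is named. The calculation finds a barrier of 22.6 kcal/mol above the separated molecules, in electronic energy at ωB97M-V/def2-TZVP//B3LYP-D3(BJ)/def2-SVP in the gas phase for this saddle point. The blind forecast of 30.0 kcal/mol for the barrier in electronic energy above the separated molecules at ωB97M-V/def2-TZVP//B3LYP-D3(BJ)/def2-SVP in the gas phase turned out 7.4 kcal/mol too high.

A second zero lies at the bound pair, and the same saddle point then stands at a barrier of 26.9 kcal/mol above the complex of the two partners, in electronic energy at ωB97M-V/def2-TZVP//B3LYP-D3(BJ)/def2-SVP in the gas phase. The distance between the two zeros has its own value: counted from the complex of the two partners the barrier in electronic energy at B3LYP-D3(BJ)/def2-SVP in the gas phase is 6.2 kcal/mol higher than counted from the separated molecules. The depth of the complex is no sharp number here: in a double-zeta basis close partners borrow each other's basis functions, and that lowers both the complex and the transition state by a few kcal/mol against the separated molecules.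

Next comes the method, with the structures held fixed. Side by side, with the saddle point and the minima on both sides kept as optimised at B3LYP-D3(BJ)/def2-SVP, the barrier in electronic energy above the separated molecules in the gas phase comes to 17.1 kcal/mol at B3LYP-D3(BJ)/def2-SVP, 16.3 kcal/mol at B3LYP-D3(BJ)/6-31G(d), 21.0 kcal/mol at B3LYP-D3(BJ)/def2-TZVP, 24.2 kcal/mol at ωB97X-D/def2-TZVP and 22.6 kcal/mol at ωB97M-V/def2-TZVP. Each alternative can be set against the level of the geometries. From B3LYP-D3(BJ)/def2-SVP to B3LYP-D3(BJ)/6-31G(d)//B3LYP-D3(BJ)/def2-SVP the barrier, counted from the separated molecules, moves by 0.8 kcal/mol: the two values count as about the same; both barriers are in electronic energy in the gas phase. In the next comparison, from B3LYP-D3(BJ)/def2-SVP to B3LYP-D3(BJ)/def2-TZVP//B3LYP-D3(BJ)/def2-SVP the barrier, counted from the separated molecules, rises by 3.9 kcal/mol; both barriers are in electronic energy in the gas phase. The last comparison brings in a second functional as well: from B3LYP-D3(BJ)/def2-SVP to ωB97X-D/def2-TZVP//B3LYP-D3(BJ)/def2-SVP the barrier, counted from the separated molecules, rises by 7.1 kcal/mol; both barriers are in electronic energy in the gas phase.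

Continuum media come last. At B3LYP-D3(BJ)/def2-SVP, in electronic energy, a conductor-like polarizable continuum model of toluene in place of the gas phase raises the barrier, counted from the separated molecules, by 1.4 kcal/mol. Likewise, at B3LYP-D3(BJ)/def2-SVP, in electronic energy, the SMD (solvation model based on density) continuum model of toluene in place of the gas phase raises the barrier, counted from the separated molecules, by 1.4 kcal/mol. Moving to a second medium, at B3LYP-D3(BJ)/def2-SVP, in electronic energy, a conductor-like polarizable continuum model of acetonitrile in place of the gas phase raises the barrier, counted from the separated molecules, by 2.6 kcal/mol. In the same way, at B3LYP-D3(BJ)/def2-SVP, in electronic energy, the SMD (solvation model based on density) continuum model of acetonitrile in place of the gas phase raises the barrier, counted from the separated molecules, by 2.3 kcal/mol.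

The step leads to a product. The path carries a reaction energy of -27.8 kcal/mol between the minima at the two ends of the path, in electronic energy at B3LYP-D3(BJ)/def2-SVP in the gas phase. It also carries a reaction energy of -29.7 kcal/mol between the minima at the two ends of the path, in electronic energy at ωB97M-V/def2-TZVP//B3LYP-D3(BJ)/def2-SVP in the gas phase. The two sides show a reaction energy of -34.0 kcal/mol between the separate, relaxed molecules of the two sides, in electronic energy at ωB97M-V/def2-TZVP//B3LYP-D3(BJ)/def2-SVP in the gas phase. The blind forecast of -14.0 kcal/mol for the reaction energy in electronic energy between the separate, relaxed molecules of the two sides at ωB97M-V/def2-TZVP//B3LYP-D3(BJ)/def2-SVP in the gas phase turned out 20.0 kcal/mol too high.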